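Which bonds have to be made in `[N-:2]=[N+:8]=[O:4].COC(=O)C[C:1]#[CH:9]>>COC(=O)C[c:1]1[n:2][n:8][o:4][cH:9]1`? O4-C9 forms and N2-C1 forms, each a new bond between the two molecules. And what has to be broken? No bond is drawn as breaking outright, yet the bonds of both partners have to be looked at. C9-C1 stands as a triple bond in the alkyne, with hydrogen on C9 and, on C1, the methylene carbon of the chain with the ester group. O4-N8 and N8-N2 stand as double bonds in nitrous oxide, where N2 bears the negative charge and N8 the positive one. In the product, C1, N2, N8, O4 and C9 make up a ring of five atoms as drawn. As drawn, from left to right, this step is a 1,3-dipolar cycloaddition of nitrous oxide to an alkyne.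

What has to be known before any number can mean anything? To begin with, where the structures come from. The saddle point and the minima on both sides were optimised at B3LYP-D3(BJ)/def2-SVP, and every other level is a single point on those geometries. At the saddle point the reacting atoms form a ring of five atoms. Then, what an energy here refers to. The setting, unless another is named: electronic energy, B3LYP-D3(BJ)/def2-SVP, the gas phase, with a barrier measured from the separated molecules.

How much does the barrier depend on the level at which these same structures are read, and in which direction? Take the change of basis set alone. Going from B3LYP-D3(BJ)/def2-SVP to B3LYP-D3(BJ)/6-31G(d)//B3LYP-D3(BJ)/def2-SVP, in electronic energy in the gas phase, lowers the barrier, counted from the separated molecules, by 2.0 kcal/mol. Now take another functional with another basis set. Going from B3LYP-D3(BJ)/def2-SVP to PBE0-D3(BJ)/def2-TZVP//B3LYP-D3(BJ)/def2-SVP, in electronic energy in the gas phase, raises the barrier, counted from the separated molecules, by 2.7 kcal/mol.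

A shift is a difference, and a careful reader still asks for the height itself. How high is the barrier at each level? The calculation finds a barrier that comes to 23.4 kcal/mol in electronic energy above the separated molecules at B3LYP-D3(BJ)/def2-SVP in the gas phase. Next stands a barrier that comes to 21.4 kcal/mol in electronic energy above the separated molecules at B3LYP-D3(BJ)/6-31G(d)//B3LYP-D3(BJ)/def2-SVP in the gas phase. The remaining single point has a barrier that comes to 26.1 kcal/mol in electronic energy above the separated molecules at PBE0-D3(BJ)/def2-TZVP//B3LYP-D3(BJ)/def2-SVP in the gas phase.

One question remains: what separates the two ends of the step, the reactants and the product? The same structures answer it. The computed value at the geometry's own level is a -47.5 kcal/mol reaction energy in electronic energy between the separate, relaxed molecules of the two sides at B3LYP-D3(BJ)/def2-SVP in the gas phase. Next stands a -52.0 kcal/mol reaction energy in electronic energy between the separate, relaxed molecules of the two sides at B3LYP-D3(BJ)/6-31G(d)//B3LYP-D3(BJ)/def2-SVP in the gas phase. Last comes a -49.8 kcal/mol reaction energy in electronic energy between the separate, relaxed molecules of the two sides at PBE0-D3(BJ)/def2-TZVP//B3LYP-D3(BJ)/def2-SVP in the gas phase.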